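The step as drawn is `Clc1ccc[nH:4][c:9]1=[O:3].[OH2:5]>>Clc1ccc[n:4][c:9]1[OH:3].[OH2:5]`. The ring of `[O:3]=[c:9]1[nH:4]cccc1Cl` has six atoms, one of them a nitrogen, and it bears a chlorine. In this ring N4 carries H4, and its neighbour C9 carries O3. On its other side C9 is joined to the ring carbon that bears the chlorine. The relay partner `[OH2:5]` holds H5 on O5.

Reading across the arrow, H4-O5 and O3-H5 form, H4-N4 and O5-H5 break, and C9-O3 drops to a single bond. On the right stands `[OH:3][c:9]1[n:4]cccc1Cl`, with the former H5 on O3 and no hydrogen on N4, beside `[OH2:5]`, which now holds the former H4 on O5. As drawn, from left to right, this step is a tautomerisation by a 1,3-proton shift over one relay molecule.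

The drawing names the bonds and leaves the energy open. How high is the saddle point between these two ends, from which zero is it counted, and what do other levels of theory give? A barrier needs a kind of energy, a level, a medium and a zero. Unless something else is named, an energy here is an electronic energy at ωB97M-V/def2-TZVP on geometries from B3LYP-D3(BJ)/ma-def2-SVP (with p functions on hydrogen) in a conductor-like polarizable continuum model of water and a barrier is counted from the separated molecules; the geometries were optimised in that medium too. For this relay the calculation finds an 11.7 kcal/mol barrier above the separated molecules, in electronic energy at ωB97M-V/def2-TZVP//B3LYP-D3(BJ)/ma-def2-SVP (with p functions on hydrogen) in a conductor-like polarizable continuum model of water.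

Does that number change with the starting point? The two partners also form a complex at the reactant end of the path, and this minimum is a zero of its own. The saddle point then has a 17.1 kcal/mol barrier above the complex of the two partners, in electronic energy at ωB97M-V/def2-TZVP//B3LYP-D3(BJ)/ma-def2-SVP (with p functions on hydrogen) in a conductor-like polarizable continuum model of water.

How far apart do the two zeros lie on the energies of the geometry optimisation itself? Counted from the complex of the two partners the barrier in electronic energy at B3LYP-D3(BJ)/ma-def2-SVP (with p functions on hydrogen) in a conductor-like polarizable continuum model of water is 5.7 kcal/mol higher than counted from the separated molecules. One caution: in a basis of this size each partner borrows the other's basis functions once the two are close, which lowers the complex and the transition state by a few kcal/mol against the separated molecules (basis-set superposition).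

What becomes of the barrier when the structures stay as they are and the method for the energy changes? With the saddle point and the minima on both sides kept as optimised at B3LYP-D3(BJ)/ma-def2-SVP (with p functions on hydrogen), the barrier in electronic energy above the separated molecules in a conductor-like polarizable continuum model of water comes to 10.5 kcal/mol at B3LYP-D3(BJ)/ma-def2-SVP (with p functions on hydrogen), 8.7 kcal/mol at PBE0-D3(BJ)/def2-TZVP, 13.7 kcal/mol at ωB97X-D/def2-TZVP and 11.7 kcal/mol at ωB97M-V/def2-TZVP.

What does the surrounding continuum do to the barrier, with the geometries kept? Going from the gas phase to a conductor-like polarizable continuum model of dichloromethane at B3LYP-D3(BJ)/ma-def2-SVP (with p functions on hydrogen), both on the geometries optimised in a conductor-like polarizable continuum model of water, in electronic energy, raises the barrier, counted from the separated molecules, by 8.8 kcal/mol. For the second medium, going from the gas phase to a conductor-like polarizable continuum model of acetonitrile at B3LYP-D3(BJ)/ma-def2-SVP (with p functions on hydrogen), both on the geometries optimised in a conductor-like polarizable continuum model of water, in electronic energy, raises the barrier, counted from the separated molecules, by 9.9 kcal/mol. For the third, going from the gas phase to a conductor-like polarizable continuum model of water at B3LYP-D3(BJ)/ma-def2-SVP (with p functions on hydrogen), both on the geometries optimised in a conductor-like polarizable continuum model of water, in electronic energy, raises the barrier, counted from the separated molecules, by 10.1 kcal/mol.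

Where does the step lead, with `Oc1ncccc1Cl` and `O` at the far end?

The step has a reaction energy of 4.2 kcal/mol between the minima at the two ends of the path, in electronic energy at ωB97M-V/def2-TZVP//B3LYP-D3(BJ)/ma-def2-SVP (with p functions on hydrogen) in a conductor-like polarizable continuum model of water.

The same path shows a reaction energy of 5.9 kcal/mol between the minima at the two ends of the path, in electronic energy at B3LYP-D3(BJ)/ma-def2-SVP (with p functions on hydrogen) in a conductor-like polarizable continuum model of water.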